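`C/[CH:4]=[CH:6]/[CH:1]=[CH2:3].c1cc(C[CH:7]=[O:5])ccn1`

Notes to self, starting from the drawn structures. On the diene, C4 carries a methyl group and C3 is a bare methylene end, with C6 and C1 as the two inner carbons. On the aldehyde, C7 is double-bonded to O5 and bears one hydrogen, and its other neighbour is a methylene joined to a pyridine ring.

The step as drawn: `C/[CH:4]=[CH:6]/[CH:1]=[CH2:3].c1cc(C[CH:7]=[O:5])ccn1>>C[C@H:4]1[CH:6]=[CH:1][CH2:3][C@H:7](Cc2ccncc2)[O:5]1`.

The step drawn here, read from left to right, is a hetero-Diels-Alder reaction of a diene with a heterodienophile.

Reading the two sides against each other, two bonds form, C3-C7 and C4-O5. A six-membered ring closes through C4, C6, C1, C3, C7 and O5. C1-C6 rises to a double bond. C3-C1 drops to a single bond, C6-C4 drops to a single bond and C7-O5 drops to a single bond. The path here is the exo one, and the reacting atoms at the transition state form a ring of six atoms.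

What would one expect from the structures alone? The forecaster reasoned that nothing on the aldehyde would activate its carbon-oxygen double bond. It reasoned that the pyridine ring would be too remote to polarise that bond much. The forecaster concluded that the barrier should stand well above that of an activated partner. For the overall energy, the forecaster reasoned that trading two pi bonds for two sigma bonds should release energy. It thought the strong carbon-oxygen pi bond would keep the gain below that of the all-carbon version. It argued that the lost diene conjugation would be partly offset by forming a cyclic ether.

Time for energies: what follows is electronic energy at ωB97M-V/def2-TZVP on geometries from B3LYP-D3(BJ)/def2-SVP in the gas phase, with each barrier counted from the separated molecules, wherever nothing else is named.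

How high is the climb? The calculation gives a barrier of 20.7 kcal/mol in electronic energy above the separated molecules at ωB97M-V/def2-TZVP//B3LYP-D3(BJ)/def2-SVP in the gas phase.

The blind forecast of 27.0 kcal/mol for the barrier in electronic energy above the separated molecules at ωB97M-V/def2-TZVP//B3LYP-D3(BJ)/def2-SVP in the gas phase came out 6.3 kcal/mol too high.

What does a change of level do to this same saddle point? With the saddle point and the minima on both sides kept as optimised at B3LYP-D3(BJ)/def2-SVP, the barrier in electronic energy above the separated molecules in the gas phase comes to 15.2 kcal/mol at B3LYP-D3(BJ)/def2-SVP, 19.5 kcal/mol at M06-2X/6-311+G(d,p), 18.4 kcal/mol at ωB97X-D/def2-SVP and 20.7 kcal/mol at ωB97M-V/def2-TZVP. Taking the shifts one at a time, with B3LYP-D3(BJ)/def2-SVP as the reference, M06-2X/6-311+G(d,p)//B3LYP-D3(BJ)/def2-SVP gives a barrier, counted from the separated molecules, that is 4.3 kcal/mol higher, in electronic energy in the gas phase. Next, with B3LYP-D3(BJ)/def2-SVP as the reference, ωB97X-D/def2-SVP//B3LYP-D3(BJ)/def2-SVP gives a barrier, counted from the separated molecules, that is 3.2 kcal/mol higher, in electronic energy in the gas phase.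

Last, what does the medium do to the climb? Going from the gas phase to a conductor-like polarizable continuum model of acetonitrile at B3LYP-D3(BJ)/def2-SVP, in electronic energy, raises the barrier, counted from the separated molecules, by 2.8 kcal/mol, and going from the gas phase to the SMD (solvation model based on density) continuum model of acetonitrile at B3LYP-D3(BJ)/def2-SVP, in electronic energy, raises the barrier, counted from the separated molecules, by 3.1 kcal/mol. Then, going from the gas phase to a conductor-like polarizable continuum model of toluene at B3LYP-D3(BJ)/def2-SVP, in electronic energy, raises the barrier, counted from the separated molecules, by 1.5 kcal/mol, and going from the gas phase to the SMD (solvation model based on density) continuum model of toluene at B3LYP-D3(BJ)/def2-SVP, in electronic energy, raises the barrier, counted from the separated molecules, by 1.9 kcal/mol.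

Now to where the step leads. The two sides differ by a reaction energy of -29.7 kcal/mol in electronic energy between the separate, relaxed molecules of the two sides at ωB97M-V/def2-TZVP//B3LYP-D3(BJ)/def2-SVP in the gas phase.

The blind forecast of -17.0 kcal/mol for the reaction energy in electronic energy between the separate, relaxed molecules of the two sides at ωB97M-V/def2-TZVP//B3LYP-D3(BJ)/def2-SVP in the gas phase came out 12.7 kcal/mol too high.

The path closes with a reaction energy of -25.5 kcal/mol in electronic energy between the minima at the two ends of the path at ωB97M-V/def2-TZVP//B3LYP-D3(BJ)/def2-SVP in the gas phase.

The same path also carries a reaction energy of -22.7 kcal/mol in electronic energy between the minima at the two ends of the path at B3LYP-D3(BJ)/def2-SVP in the gas phase.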